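`C=[C:5]([N:7]=O)[C:8](=C)[O:4]C>>C[O:4][N:7]=O.C=[C:5]=[C:8]=C` is the first reaction, and `[H]/N=[C:6](\[CH:9]=O)[C:10](N)=O>>N[CH:10]=O.N=[C:6]=[C:9]=O` is the second reaction. Both drawings have one molecule on the left and two on the right.

Start with the first reaction. What goes in is `C=[C:5]([N:7]=O)[C:8](=C)[O:4]C`, a four-carbon diene. The two outer carbons are plain methylene ends. The two inner carbons, C5 and C8, are joined by a single bond, and each carries a heteroatom group. C5 holds a nitroso group through N7. C8 holds a methoxy group through O4. Hydrogen count, noted now: two on each methylene end and three on the methyl group, seven bonds to hydrogen, every one of them on an unlabelled carbon.

Now the changes. C5-N7 breaks and C8-O4 breaks, which frees both substituents from the carbon chain. O4-N7 forms, which ties the methoxy oxygen to the nitroso nitrogen. C8-C5 rises to a double bond. The reacting atoms C5, N7, O4 and C8 form a ring of four atoms at the saddle point. On the right stand `C[O:4][N:7]=O`, methyl nitrite, and `C=[C:5]=[C:8]=C`, butatriene, a chain of four carbons with three double bonds in a row. New at the end: an oxygen-nitrogen single bond and a central carbon-carbon double bond. Gone: both links from the chain to its heteroatoms. The methyl group, the nitrogen-oxygen double bond and the two methylene ends are drawn alike on both sides.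

All barriers here stand at ωB97M-V/def2-TZVP on geometries from B3LYP-D3(BJ)/def2-SVP in the gas phase; each barrier is counted from the minimum at the reactant end of the path. A frequency calculation at B3LYP-D3(BJ)/def2-SVP gives the zero-point and thermal terms; the temperature is 298.15 K. The barrier of the first reaction, kind by kind, in kcal/mol: 88.3 (electronic energy), 84.2 (with zero-point energy), 84.8 (enthalpy), 83.4 (free energy, harmonic, 1 atm), 83.6 (free energy, low modes after Grimme, 1 M).

Next, the second reaction. What goes in is `[H]/N=[C:6](\[CH:9]=O)[C:10](N)=O`, three functional groups around one carbon, C6. C6 is double-bonded to an imine nitrogen that carries one hydrogen. C6 is single-bonded to C9, the carbon of a formyl group, which carries H9 and a doubly bonded oxygen. C6 is also single-bonded to C10, the carbonyl carbon of a primary amide group. Hydrogen count: one on the imine nitrogen, H9 on C9, two on the amide nitrogen, four bonds to hydrogen.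

The changes here. C9-H9 breaks and C10-H9 forms: the formyl hydrogen goes from one carbonyl carbon to the other. C10-C6 breaks, which cuts the amide carbon off the central carbon. C6-C9 rises to a double bond. The reacting atoms C6, C9, H9 and C10 form a ring of four atoms at the saddle point. On the right stand `N[CH:10]=O`, formamide, and `N=[C:6]=[C:9]=O`, a cumulene in which nitrogen, C6, C9 and oxygen are linked by three double bonds in a row. New at the end: a bond from the amide carbon to hydrogen and a double bond between the two remaining carbons. The imine nitrogen keeps its hydrogen, the amide nitrogen keeps its two, and both carbonyl oxygens stay doubly bonded to their carbons.

For the second reaction, in kcal/mol: 92.8 in electronic energy, 87.2 with zero-point energy, 87.7 as an enthalpy, 86.4 as a free energy (harmonic, 1 atm), 86.5 as a free energy (low modes after Grimme, 1 M).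

Each drawing has a single molecule on its left side, whatever stands on the right.

From 1 atm to 1 M neither free-energy barrier moves: in each reaction one species becomes one saddle point. Apart from the standard state, the last step moves the first reaction's barrier by +0.2 and the second's by +0.1 kcal/mol: the low modes' treatment after Grimme.

Now the two side by side. Read off the drawings, in the second reaction a hydrogen is among the atoms whose bonds form or break, in the first reaction none is; both start from one molecule and end as more than one.

What is alike in the drawings: in each, two bonds break, one bond forms, and one single bond between two carbons becomes a double bond. In each, the reacting atoms close a ring of four. In each, a small molecule leaves and the remainder is a chain with three double bonds in a row. What differs: the nitroso diene hands an oxygen to a nitrogen, and both bonds it gives up run from carbon to a heteroatom. The imino aldehyde hands a hydrogen from carbon to carbon, and gives up one carbon-hydrogen and one carbon-carbon bond. One cumulene is all carbon; the other is capped by nitrogen and oxygen. The molecular formulas, the substituents and the hydrogen counts differ too.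

Placing the methoxy shift next to the hydrogen shift, in electronic energy the second reaction's barrier is the higher by 4.5 kcal/mol, in free energy (low modes after Grimme, 1 M) by 2.9 kcal/mol: the gap has shrunk by 1.6 kcal/mol. Held against other reactions where heavy atoms alone trade partners, the first reaction's zero-point step, -4.1 kcal/mol, lies below the first tenth of the 2,894 reactions from one molecule with no hydrogen among the atoms whose bonds form or break, whose changing bonds close a ring of four: median -1.9, first and last tenth -3.3 and -0.8 kcal/mol. For the formyl hydrogen that travels from C9 to C10, -5.6 kcal/mol is the second reaction's zero-point step; the 830 reactions from one molecule, where a hydrogen goes from carbon to carbon, have a median of -3.7, with the first tenth at -5.2 and the last at -2.7 kcal/mol: it lies below the first. Within the pair itself, zero-point energy shifts the second reaction's barrier by -5.6 and the first reaction's by -4.1 kcal/mol; 1.5 kcal/mol lies between the two steps, and the lower one is the second reaction's. Counted against the bonds to hydrogen in each starting molecule, above 2,500 cm-1 the first reaction has seven modes in the reactant and seven at the saddle point, the second four and three; in both the first count equals the number of bonds to hydrogen atoms. With C9-H9 the one bond to hydrogen that breaks in either drawing, of the two zero-point steps the modes above 2,500 cm-1 give -0.8 in the first reaction and -4.5 kcal/mol in the second, 3.7 kcal/mol apart, the lower in the second reaction; all other modes together give -3.3 in the first and -1.1 kcal/mol in the second. Across the pair, the zero-point step is the lower where a hydrogen is among the atoms whose bonds form or break, as in 78 of 100 pairs of this kind. The modes above 2,500 cm-1 are the stretches of the bonds to hydrogen; in the second reaction the hydrogen whose bond breaks has no such stretch at the saddle point, and that stretch's zero-point energy comes off the barrier.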